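Which bonds have to be made and broken, and between which labelled atoms, in this step: `COC(=O)C[C@H:1](C)[C:3](=O)[CH:9]=[N+:2]=[N-:5]>>COC(=O)C[C@H:1](C)[CH:9]=[C:3]=O.[N:2]#[N:5]`?

As drawn, from left to right, this step is a Wolff rearrangement.

Let us take it slowly. One bond is new on the product side, C1-C9. Two bonds are gone, C1-C3 and C9-N2. C1 has C3 as its partner on the left of the arrow and C9 on the right.

The reactant is one molecule, a methyl ester whose chain ends in a diazo ketone. C1 is a stereocentre and carries a hydrogen, a methyl group and a methylene group, and that methylene is joined to the carbonyl carbon of the ester. C3 is the ketone carbon, doubly bonded to its oxygen and bound to C1 and C9. C9 carries one hydrogen and is doubly bonded to N2, which bears the formal positive charge. N2 is doubly bonded to N5, which bears the formal negative charge.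

Two molecules stand on the product side. One is a ketene: C3-C9 rises to a double bond, and C9 now holds its hydrogen and C1. The other is molecular nitrogen: N2-N5 rises to a triple bond, and neither atom bears a formal charge.

The energies are electronic, in the gas phase; reaction energies are differences between the separate, relaxed molecules of the two sides; both levels are run on one set of geometries, from B3LYP-D3(BJ)/def2-SVP.

This step's reaction energy reads -20.9 kcal/mol at B3LYP-D3(BJ)/def2-SVP and -26.3 kcal/mol at B3LYP-D3(BJ)/def2-TZVP; that is a shift of -5.4 kcal/mol.

In this class, with 110 steps counted, shifts run from -6.4 kcal/mol to -5.3 kcal/mol in eight cases of ten, with a median of -5.9 kcal/mol; this step, one of those counted, lies inside that span.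

With a further step of this class in hand, the estimate of the reaction energy at B3LYP-D3(BJ)/def2-TZVP is the value at B3LYP-D3(BJ)/def2-SVP less 5.9 kcal/mol, usually to within 0.6 kcal/mol, that span's farthest reach from its median; what the margin covers is the shift's spread among the counted steps, not the error of either level.

This step by the rule: -20.9 kcal/mol less 5.9 kcal/mol comes to -26.8 kcal/mol, where B3LYP-D3(BJ)/def2-TZVP gives -26.3 kcal/mol, a gap of 0.5 kcal/mol, inside the margin.

How often such an estimate holds was counted on some computed cases of the class; for further cases it may hold less often.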